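Start from one molecule, `CC(=O)[CH2:6][C@H:7](c1ccccc1)[O:1][C:9](C)=[O:8]`, and ask what has to be known before anything is said about it. C6 is the methylene carbon next to the ketone. C7 carries the phenyl ring and the acetate oxygen O1, and O8 is the carbonyl oxygen of that acetate.

Two paths leave this same structure. One is drawn as `CC(=O)[CH2:6][C@H:7](c1ccccc1)[O:1][C:9](C)=[O:8]>>CC(=O)/[CH:6]=[CH:7]/c1ccccc1.C[C:9](=[O:1])[OH:8]`, the other as `CC(=O)[CH2:6][C@H:7](c1ccccc1)[O:1][C:9](C)=[O:8]>>CC(=O)/[CH:6]=[CH:7]\c1ccccc1.C[C:9](=[O:1])[OH:8]`. Each ends in acetic acid, `CC(=O)O`, beside an unsaturated ketone: `CC(=O)/C=C/c1ccccc1` on the E-alkene path and `CC(=O)/C=C\c1ccccc1` on the Z-alkene path.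

What happens to the atoms can be read off the drawings, and it reads alike for both. H6 leaves C6 and lands on O8: H6-C6 breaks and H6-O8 forms. C7-O1 breaks as well. C6-C7 rises to a double bond, O1-C9 rises to a double bond, and C9-O8 drops to a single bond. At the transition state the reacting atoms H6, C6, C7, O1, C9 and O8 form a ring of six atoms, with the ketone carbonyl s-cis to the forming C6-C7 double bond on each path. By their bonds the two paths cannot be told apart. They go by the names E-alkene and Z-alkene, after the double bond drawn in the product.

That leaves the real questions open. Where along each path does the transition state lie? How high is each barrier? If the two barriers differ, does anything at the saddle points differ with them?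

A word on the measures comes in here. Bond orders are Wiberg bond orders in the IAO basis and charges are IAO charges, at B3LYP-D3(BJ)/def2-SVP.

As for position on the path, the transition state is central in both paths.

Now the heights, and a sceptic asks for the convention in full. Unless something else is named, an energy here is an electronic energy at ωB97M-V/def2-TZVP on geometries from B3LYP-D3(BJ)/def2-SVP in the gas phase, and a barrier is counted from the reactant at its lowest located minimum.

How high, then, are the two barriers? Set side by side, from the Z-alkene path to the E-alkene path the barrier in electronic energy above the reactant at its lowest located minimum at ωB97M-V/def2-TZVP//B3LYP-D3(BJ)/def2-SVP in the gas phase goes down by 6.7 kcal/mol, from 47.1 kcal/mol to 40.4 kcal/mol. The E-alkene path is favoured over the Z-alkene path, of the paths computed.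

What sets the two transition states apart? Look at the saddle points themselves: the two paths are about the same in the mean share of their change in bond order that the three forming and breaking bonds have made, the charge on H6, the charge on C6, the charge on C7, the charge on O8 and the synchronicity, all at the transition state.

One atom stands outside that list, the oxygen O1. The departing oxygen carries a charge of -0.43 e on O1 at the E-alkene transition state, and beside it stands a charge of -0.45 e on O1 at the Z-alkene transition state.

What of the far side of the reaction? The acetic acid is common to both paths, and the two product sides differ in the alkene alone. What does that difference come to in energy? Taking the separated molecules, the reaction energy in electronic energy between the separate, relaxed molecules of the two sides at ωB97M-V/def2-TZVP//B3LYP-D3(BJ)/def2-SVP in the gas phase on the Z-alkene path, 19.0 kcal/mol, is higher than that on the E-alkene path, 13.7 kcal/mol.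

A last question for the sceptic: how far does the gap in the barriers hang on the method? For a second reading, the barrier in electronic energy above the reactant at its lowest located minimum at B3LYP-D3(BJ)/def2-SVP in the gas phase on the Z-alkene path, 40.2 kcal/mol, is higher than that on the E-alkene path, 35.4 kcal/mol.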